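A: Start with the reactant, `C[N:1]([C:3]#[CH:6])/[N:5]=[N:9]\[H]`. N1 carries three things: a methyl group, the ethynyl unit through C3, and the diazene nitrogen N5. N5 is double-bonded to N9, and N9 bears H9. At the other end, C3 is triply bonded to C6, a terminal carbon with one hydrogen of its own.

B: And the products?

A: `[CH2:6]=[C:3]=[N:1]C` and `[N:9]#[N:5]`. H9 ends up on C6, so C6-H9 forms and N9-H9 breaks. N1-N5 breaks, which releases N5 and N9 as dinitrogen. As drawn, N1-C3 rises to a double bond, N5-N9 rises to a triple bond, and the triple bond between C3 and C6 becomes a double bond.

B: Count the atoms that take part.

A: N1, C3, C6, H9, N9, N5. At the saddle point the reacting atoms form a ring of six atoms.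

B: Where were the structures optimised?

A: At B3LYP-D3(BJ)/def2-SVP, in the gas phase: the saddle point and the minima on both sides. Every other level is a single point on those geometries.

B: Then the open questions. How high is the barrier for handing H9 across while dinitrogen departs? How much does that number move from one level to the next? What about the reaction energy?

A: The convention comes before any value: energies are given in electronic energy at B3LYP-D3(BJ)/def2-SVP in the gas phase, unless something else is named, and a barrier is counted from the minimum at the reactant end of the path.

B: The barriers, then.

A: According to the calculation, on the geometries optimised at B3LYP-D3(BJ)/def2-SVP, the saddle point's and those of the minima on both sides, the barrier in electronic energy above the minimum at the reactant end of the path in the gas phase comes to 5.2 kcal/mol at B3LYP-D3(BJ)/def2-SVP, 7.7 kcal/mol at M06-2X/def2-TZVP and 7.0 kcal/mol at ωB97M-V/def2-TZVP.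

B: Now the reaction energies, same order of levels.

A: For the geometry's own level the calculation gives a reaction energy of -71.5 kcal/mol in electronic energy between the minima at the two ends of the path at B3LYP-D3(BJ)/def2-SVP in the gas phase. Next the calculation gives a reaction energy of -77.4 kcal/mol in electronic energy between the minima at the two ends of the path at M06-2X/def2-TZVP//B3LYP-D3(BJ)/def2-SVP in the gas phase. The third value the calculation gives is a reaction energy of -78.3 kcal/mol in electronic energy between the minima at the two ends of the path at ωB97M-V/def2-TZVP//B3LYP-D3(BJ)/def2-SVP in the gas phase.

B: Back to the barrier. How does each of the other two levels shift it against the geometry's own?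

A: According to the calculation, in electronic energy in the gas phase, the change from B3LYP-D3(BJ)/def2-SVP to M06-2X/def2-TZVP//B3LYP-D3(BJ)/def2-SVP raises the barrier, counted from the minimum at the reactant end of the path, by 2.5 kcal/mol.

B: And the remaining one?

A: According to the calculation, in electronic energy in the gas phase, the change from B3LYP-D3(BJ)/def2-SVP to ωB97M-V/def2-TZVP//B3LYP-D3(BJ)/def2-SVP raises the barrier, counted from the minimum at the reactant end of the path, by 1.8 kcal/mol.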